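Let us start with what both reactions share. On the board we have `FC(F)(F)C[C@@:3]1([Cl:6])[N:9]=[N:2]1>>FC(F)(F)C[C:3][Cl:6].[N:9]#[N:2]` and, beside it, `COC(=O)OC[C@@:3]1([Cl:6])[N:9]=[N:2]1>>COC(=O)OC[C:3][Cl:6].[N:9]#[N:2]`. In each molecule a three-membered ring of one carbon and two nitrogens carries a chlorine and a methylene arm on its carbon. In each reaction C3-N9 breaks and C3-N2 breaks, Cl6 stays on C3, and N9 and N2 leave as a nitrogen molecule.

What we change is one group at the end of that arm: trifluoromethyl in one member, methoxycarbonyloxy in the other. The group sits on the methylene carbon, an atom next to C3, and that atom neither gains nor loses a bond in the step as drawn. What does this swap do to the barrier? What do the two transition states look like, bond by bond? And where does each step end?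

Before any energy goes on the board, we fix one convention: barriers are counted from the reactant at its lowest located minimum; unless something else is named they are given in electronic energy, in the gas phase, at ωB97M-V/def2-TZVP//B3LYP-D3(BJ)/def2-SVP. For the barrier, going from the methoxycarbonyloxy member to the trifluoromethyl member raises the barrier in electronic energy above the reactant at its lowest located minimum at ωB97M-V/def2-TZVP//B3LYP-D3(BJ)/def2-SVP in the gas phase by 3.5 kcal/mol, from 32.0 kcal/mol to 35.5 kcal/mol.

Now the transition states. Both breaking bonds start from C3, the atom beside the methylene that carries the group. We ask about C3-N9, then about C3-N2, then about the charges on the three ring atoms and how evenly the bonds change. For these questions we agree that by bond order is meant the Wiberg bond order in the IAO basis, by charge the IAO charge, at B3LYP-D3(BJ)/def2-SVP. With the two saddle points drawn side by side, the two members are about the same in the mean share of their change in bond order that the two breaking bonds have made, the charge on C3, the charge on N9, the charge on N2 and the synchronicity, all at the transition state. On the place of the saddle point along the path, the transition state is central in both members.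

That leaves the other end of the step. C3 comes out with two bonds, to Cl6 and to the methylene, in `FC(F)(F)C[C]Cl` and in `COC(=O)OC[C]Cl`, and `N#N` leaves in both members. Comparing the two ends of the step, the reaction energy in electronic energy between the separate, relaxed molecules of the two sides at ωB97M-V/def2-TZVP//B3LYP-D3(BJ)/def2-SVP in the gas phase for the trifluoromethyl member, 9.2 kcal/mol, is higher than that for the methoxycarbonyloxy member, 5.4 kcal/mol.

Let us put the two barriers up once more, from the method that gave us the geometries. On that line of the board, the barrier in electronic energy above the reactant at its lowest located minimum at B3LYP-D3(BJ)/def2-SVP in the gas phase for the trifluoromethyl member, 34.8 kcal/mol, is higher than that for the methoxycarbonyloxy member, 32.0 kcal/mol.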